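The bonds to be made and broken stand in the named atoms of `C=[C:6](N)[NH2:2].C=[CH:8]N>>C=[C:8](N)[C:6](=C)N.[NH3:2]`: C6-C8 forms, N2-H8 forms, C8-H8 breaks and C6-N2 breaks. In this step, as in every member of its class, a carbon-carbon bond forms, a hydrogen-nitrogen bond forms, a carbon-hydrogen bond breaks and a carbon-nitrogen bond breaks; the members are steps that start from two molecules, all from a public data set and recomputed here. For the class it counts which bonds change and which of them share an atom, nothing else in the molecules; no member has more than 10 non-hydrogen atoms. The first reactant, `C=[C:6](N)[NH2:2]`, is an ethene with two amino groups on one carbon: C6 is double-bonded to a methylene end and singly bonded to two nitrogens, and N2, which carries two hydrogens, is the labelled one of these. The second reactant, `C=[CH:8]N`, is an ethene with a single amino group: C8 is double-bonded to a methylene end and also bears that amino group and the hydrogen H8. No atom in either reactant carries a formal charge. C8 takes the place of N2 on C6, and H8 passes from C8 to N2. At the saddle point the reacting atoms C6, N2, H8 and C8 form a ring of four atoms. The product `C=[C:8](N)[C:6](=C)N` is a diene whose new C6-C8 bond links the two reacting carbons, and C6 and C8 now each bear one amino group, a methylene end and each other. The second product, `[NH3:2]`, is ammonia, with H8 as the new hydrogen on N2. Geometries from B3LYP-D3(BJ)/def2-SVP; on them electronic energies in the gas phase, barriers from the separated molecules. 76.8 kcal/mol at M06-2X/def2-TZVP, 76.3 kcal/mol at ωB97M-V/def2-TZVP: this step's barrier moves by -0.5 kcal/mol between the two. In its class, 130 steps computed alike, the same change comes to 0.0 kcal/mol in the median and to between -0.9 kcal/mol and +0.5 kcal/mol in eight of ten: this step lies inside that span. The class's median move is small, 0.0 kcal/mol, so it is the allowance that counts; the barrier at ωB97M-V/def2-TZVP of a next step computed alike is estimated by its barrier at M06-2X/def2-TZVP with the class's median added, give or take 0.9 kcal/mol: it held in eight of ten or more of these steps. This step's own barriers, 76.8 kcal/mol at M06-2X/def2-TZVP and 76.3 kcal/mol at ωB97M-V/def2-TZVP, differ by 0.5 kcal/mol; with the median added the sum reads 76.8 kcal/mol and misses by 0.5 kcal/mol: within the allowance. This step belongs to the 130 steps counted.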